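The methoxymethyl member: `COC[C:9]1=[CH:5][C@H:3](c2ccccc2)[N:4]=[N:2][CH2:8]1>>COC[C:9](/[CH:5]=[CH:3]/c1ccccc1)=[CH2:8].[N:4]#[N:2]`. The methoxycarbonyloxy member: `COC(=O)O[C:9]1=[CH:5][C@H:3](c2ccccc2)[N:4]=[N:2][CH2:8]1>>COC(=O)O[C:9](/[CH:5]=[CH:3]/c1ccccc1)=[CH2:8].[N:4]#[N:2]`.

As drawn, from left to right, either reaction is a retro-Diels-Alder loss of dinitrogen from a 3,6-dihydropyridazine to a diene.

In both reactions the same six-membered ring comes apart, a ring of four carbon atoms and two nitrogen atoms. Its atoms run C9, C5, C3, N4, N2, C8 and back to C9, and the double bonds of the ring are C5-C9 and N2-N4. C3 carries a phenyl group and one hydrogen and is drawn as a stereocentre, and C8 is a ring methylene carbon. Two bonds break: C3-N4 and C8-N2. The drawing shows no bond forming between atoms that were unbonded. Among the ring bonds that remain, C3-C5 rises to a double bond, C9-C8 rises to a double bond, N2-N4 rises to a triple bond, and C5-C9 drops to a single bond. The products of each reaction are dinitrogen, made up of N2 and N4, and an open-chain diene with C8 as its terminal methylene carbon and the phenyl group on C3.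

The one group that is changed sits on C9. In the methoxymethyl member C9 bears a methylene carbon that carries a methoxy oxygen; in the methoxycarbonyloxy member C9 bears an oxygen atom bonded to a carbonyl carbon, which carries a methoxy group. C9 is an end of neither breaking bond: it stands next to C8, an end of C8-N2, and two bonds from C3, an end of C3-N4. In the diene the group remains on C9, one of the two inner carbons of the four-carbon chain.

Both levels use one set of geometries, optimised at B3LYP-D3(BJ)/def2-SVP; either member's barrier starts from the reactant at its lowest located minimum; at 1.0 kcal/mol or less a gap counts as too close to call; the numbers compared are electronic energies in the gas phase.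

For the methoxymethyl member the barrier at B3LYP-D3(BJ)/def2-SVP is 6.1 kcal/mol, for the methoxycarbonyloxy member it is 8.6 kcal/mol: the methoxymethyl member has the lower barrier, by 2.5 kcal/mol.

At ωB97M-V/def2-TZVP the barrier is 10.6 kcal/mol for the methoxymethyl member and 11.7 kcal/mol for the methoxycarbonyloxy member: the two lie 1.1 kcal/mol apart, and the methoxymethyl member has the lower barrier.

The methoxymethyl member's barrier moves by +4.5 kcal/mol from B3LYP-D3(BJ)/def2-SVP to ωB97M-V/def2-TZVP, the methoxycarbonyloxy member's by +3.1 kcal/mol: the gap (the methoxycarbonyloxy member's barrier less the methoxymethyl member's) goes from +2.5 kcal/mol to +1.1 kcal/mol and so moves by 1.4 kcal/mol.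

For the 315 pairs counted in this class, which 253 reactions make up, barriers move by 3.4 kcal/mol in the median, gaps by 0.4 kcal/mol, each taken without its sign; in eight of ten pairs the gap moves by 0.8 kcal/mol at most; of the 144 pairs with a called gap at B3LYP-D3(BJ)/def2-SVP the order is the same at ωB97M-V/def2-TZVP for 120, the other way round for none and too close to call for 24; this pair is among those counted.

Turning to a further pair of the class, the gap at ωB97M-V/def2-TZVP is estimated as the gap at B3LYP-D3(BJ)/def2-SVP, plus or minus 0.8 kcal/mol in eight cases of ten; against a gap's 0.4 kcal/mol, a barrier's own median move is 3.4 kcal/mol: twice as much or more; these numbers are on the change of level alone, not on how true either level is.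

For this pair the gap's move is 1.4 kcal/mol: beyond the 0.8 kcal/mol that covers eight cases of ten; the methoxymethyl member has the lower barrier at B3LYP-D3(BJ)/def2-SVP and at ωB97M-V/def2-TZVP alike: the order holds.

How often such an estimate holds was counted on some computed cases of the class; for further cases it may hold less often.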